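`C/[N+:8]([CH2-:4])=[CH:7]\[C:5](C)=O.c1cc([C:6]#[CH:1])ccn1>>C[N:8]1[CH2:4][CH:1]=[C:6](c2ccncc2)[C@@H:7]1[C:5](C)=O`

`C/[N+:8]([CH2-:4])=[CH:7]\[C:5](C)=O.N#CC[C:6]#[CH:1]>>C[N:8]1[CH2:4][CH:1]=[C:6](CC#N)[C@H:7]1[C:5](C)=O`

One class holds both reactions shown: taken from left to right as drawn, either one is a 1,3-dipolar cycloaddition of an azomethine ylide to an alkyne.

The single change between the two structures lies in the group on C6: the 4-pyridyl member carries a 4-pyridyl group there, the cyanomethyl member a cyanomethyl group. On the left-hand side of each reaction stand two separate molecules. One, common to both members, is the azomethine ylide, with a formal positive charge on N8, a formal negative charge on the methylene end C4, and an acetyl group on C7, the carbon end of its carbon-nitrogen double bond. The other is a terminal alkyne, with the triple bond C6-C1, a hydrogen on C1 and the varied group on C6. On the right-hand side of each reaction stands one neutral molecule, built on a five-membered ring of N8, C4, C1, C6 and C7. In both members two bonds form, C7-C6 and C4-C1. The triple bond C6-C1 appears as a double bond in the ring, the carbon-nitrogen double bond of the ylide as a single bond, and no pair of bonded atoms is parted. The changed group stands directly on C6 on both sides, an atom whose bonds change. In the cyanomethyl member its methylene carbon is attached to C6, with the cyano group further off; in the 4-pyridyl member a ring carbon is attached to C6, with the ring nitrogen further off.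

Gas phase and electronic energy are common to the four reaction energies; the structures of reactants and products were optimised once, at B3LYP-D3(BJ)/def2-SVP, and both levels use them; which member has the lower, that is the more negative, reaction energy is said only for differences above 1.0 kcal/mol; right-hand side less left-hand side, taken between the separate, relaxed molecules of the two sides: that is either member's reaction energy.

At B3LYP/def2-SVP the 4-pyridyl member shows a reaction energy of -63.3 kcal/mol, the cyanomethyl member one of -67.8 kcal/mol, so that the cyanomethyl member lies 4.5 kcal/mol lower.

At B3LYP-D3(BJ)/def2-SVP the reaction energy of the 4-pyridyl member is -72.7 kcal/mol and that of the cyanomethyl member -75.8 kcal/mol; the difference comes to 3.1 kcal/mol, and the lower value belongs to the cyanomethyl member.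

On paper, the cyanomethyl member's reaction forwards and the 4-pyridyl member's backwards add up to an exchange, whose energy is the cyanomethyl member's reaction energy less the 4-pyridyl member's.

Between B3LYP/def2-SVP and B3LYP-D3(BJ)/def2-SVP the shifts in reaction energy are -9.4 kcal/mol for the 4-pyridyl member, -8.0 kcal/mol for the cyanomethyl member; with its sign, the difference is -4.5 kcal/mol before and -3.1 kcal/mol after the change, 1.4 kcal/mol apart.

The count for this class covers 545 pairs built from 374 reactions: a reaction energy shifts by 7.2 kcal/mol in the median, a difference by 0.6 kcal/mol (sizes only); eight in ten differences change by 1.1 kcal/mol at most; for the 483 pairs that can be ranked at B3LYP/def2-SVP, the ranking at B3LYP-D3(BJ)/def2-SVP is the same in 462, reversed in none and too close to call in 21; this pair is part of that count.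

For a pair of the class that was not counted, take the difference as it stands at B3LYP/def2-SVP and use that value at B3LYP-D3(BJ)/def2-SVP: eight pairs out of ten stay within 1.1 kcal/mol; of the 483 ranked pairs the ranking survives in 462; single reaction energies are shifted at least twice as much, 7.2 kcal/mol against 0.6 kcal/mol in the median; the 1.1 kcal/mol reflects how the differences scatter, not how accurate either level is.

The rule, applied to this pair, misses by 1.4 kcal/mol, outside the 1.1 kcal/mol allowed; and the cyanomethyl member keeps the lower reaction energy from B3LYP/def2-SVP to B3LYP-D3(BJ)/def2-SVP.

How often such an estimate holds was counted on some computed cases of the class; for further cases it may hold less often.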